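`COC(=O)C[C:2]#[C:3][CH2:4][O:9][C:1](C)=[CH2:5]>>COC(=O)C[C:2]([CH2:5][C:1](C)=[O:9])=[C:3]=[CH2:4]`

`C[C:1](=[CH2:5])[O:9][CH2:4][C:3]#[C:2]c1cccc([N+](=O)[O-])c1>>C[C:1]([CH2:5][C:2](c1cccc([N+](=O)[O-])c1)=[C:3]=[CH2:4])=[O:9]`

Each of the two reactions drawn here, read from left to right, is a propargyl Claisen-type [3,3]-sigmatropic rearrangement to an allene.

Same in both: the reacting chain. C5 is a methylene end double-bonded to C1. C1 carries a methyl group and O9, and O9 links on to the methylene carbon C4. C4 is bonded to C3, and C3 is triple-bonded to C2. Each reactant is an ether with an alkene on one side of O9 and an alkyne on the other.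

The bond changes are also shared. C5-C2 forms and O9-C4 breaks. Along the rest of the chain, C1-O9 rises to a double bond, C5-C1 drops to a single bond, C4-C3 rises to a double bond, and C3-C2 drops to a double bond.

The one change is the group on C2, the alkyne carbon that gains the new bond. That puts the group directly on a reacting atom. In the (methoxycarbonyl)methyl member, it is a methylene carbon bonded to C2 and bearing a methyl ester. In the 3-nitrophenyl member, it is a benzene ring bonded to C2 through one ring carbon, with a nitro group meta to that carbon.

Each product is an allene running from C2 through C3 to the methylene end C4. C2 keeps its group and now also carries C5, a methylene carbon bonded to C1. C1 is a ketone carbon, with its methyl group and with O9 as the carbonyl oxygen.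

Two barriers that lie 1.0 kcal/mol or less apart count as too close to call; one set of geometries, from B3LYP-D3(BJ)/def2-SVP, serves both levels; both members' barriers are counted from the reactant at its lowest located minimum; every barrier below is an electronic energy in the gas phase.

For the (methoxycarbonyl)methyl member the barrier at B3LYP-D3(BJ)/def2-SVP is 25.3 kcal/mol, for the 3-nitrophenyl member it is 27.9 kcal/mol; the (methoxycarbonyl)methyl member's is the lower by 2.6 kcal/mol.

The (methoxycarbonyl)methyl member comes to a barrier of 30.1 kcal/mol at ωB97M-V/def2-TZVP, the 3-nitrophenyl member to one of 32.3 kcal/mol, a gap of 2.2 kcal/mol with the (methoxycarbonyl)methyl member as the lower.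

The (methoxycarbonyl)methyl member's barrier moves by +4.8 kcal/mol from B3LYP-D3(BJ)/def2-SVP to ωB97M-V/def2-TZVP, the 3-nitrophenyl member's by +4.4 kcal/mol: the gap (the 3-nitrophenyl member's barrier less the (methoxycarbonyl)methyl member's) goes from +2.6 kcal/mol to +2.2 kcal/mol and so moves by 0.4 kcal/mol.

Among 100 counted pairs that 73 reactions of the class form, the sizes of the moves have these medians: 4.5 kcal/mol for a barrier, 0.3 kcal/mol for a gap; for eight of ten gaps the move is 1.2 kcal/mol or less; taken over the 77 pairs whose gap is called at B3LYP-D3(BJ)/def2-SVP: the same order at ωB97M-V/def2-TZVP in 73, the other order in none, too close to call in 4; this pair is among those counted.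

Turning to a further pair of the class, the estimate of the gap at ωB97M-V/def2-TZVP is the gap at B3LYP-D3(BJ)/def2-SVP, to within 1.2 kcal/mol in eight cases of ten; a barrier by itself moves by 4.5 kcal/mol in the median, at least twice as far as a gap (0.3 kcal/mol); these numbers leave aside how near either level comes to the truth.

The gap of this pair moves by 0.4 kcal/mol, which lies within the 1.2 kcal/mol that covers eight cases of ten; the order of the two holds, with the (methoxycarbonyl)methyl member the lower at B3LYP-D3(BJ)/def2-SVP as at ωB97M-V/def2-TZVP.

How often such an estimate holds was counted on some computed cases of the class; for further cases it may hold less often.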